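`CC(=O)[C:3]#[N+:9][N-:8]C.C[C:7](c1ncco1)=[O:5]`

The ring in this case holds five atoms, C3, N9, N8, C7 and O5, and the reaction as drawn is `CC(=O)[C:3]#[N+:9][N-:8]C.C[C:7](c1ncco1)=[O:5]>>CC(=O)[C:3]1=[N:9][N:8](C)[C@:7](C)(c2ncco2)[O:5]1`. As drawn, from left to right, this step is a 1,3-dipolar cycloaddition of a nitrile imine to a carbonyl group. Partner A is `C[N-:8][N+:9]#[C:3]C(C)=O`, which bears C3, N8 and N9, and partner B is `C[C:7](=[O:5])c1ncco1`, which bears O5 and C7.

Partner A carries an acetyl group on C3 and a methyl group on N8, and its drawing places a formal negative charge on N8 and a formal positive charge on N9. In partner B, C7 carries a methyl group and a heterocyclic substituent. That substituent is a five-membered ring with one nitrogen and one oxygen. Two bonds form, C3-O5 and N8-C7. In the same step C3-N9 drops to a double bond and O5-C7 drops to a single bond. How far has each of these changes gone at the transition state? Has one new bond come further than the other? Which partner gives up charge?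

The saddle point of the step, a structure with a single imaginary frequency of 300i cm-1, shows C3-O5 at 2.07 Å and N8-C7 at 2.18 Å at the transition state. The finished ring has C3-O5 at 1.38 Å at the product end of the path and N8-C7 at 1.49 Å. How much bonding has developed across the two gaps at the saddle point? Charges are IAO charges and bond orders are Wiberg bond orders in the IAO basis, at B3LYP-D3(BJ)/def2-SVP. The bond order of C3-O5 at the transition state, 0.25, and that of N8-C7, 0.26, are about the same. C3-O5 stands at 25% of its change in bond order at the transition state, and N8-C7 stands at 28% of its change in bond order. N8-C7 and C3-O5 are about equally far along at the transition state.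

And the bonds already present in the reactants? The calculation finds C3-N9 with a bond order of 2.02 at the transition state, O5-C7 with a bond order of 1.54 and N8-N9 with a bond order of 1.44. Placed on the path as a whole, the transition state is early, and along the path the bonds change in one stage.

The question of charge has a direct answer: partner A has given up 0.14 e of charge at the transition state, and partner B has taken up 0.14 e of charge at the transition state.

How high is the climb to this structure, and where does the step end? Unless something else is named, an energy here is an electronic energy at ωB97X-D/def2-SVP on geometries from B3LYP-D3(BJ)/def2-SVP in the gas phase, and a barrier is counted from the separated molecules. The step has a barrier in electronic energy above the separated molecules at ωB97X-D/def2-SVP//B3LYP-D3(BJ)/def2-SVP in the gas phase that comes to 2.6 kcal/mol. It closes with a reaction energy of -55.7 kcal/mol in electronic energy between the separate, relaxed molecules of the two sides at ωB97X-D/def2-SVP//B3LYP-D3(BJ)/def2-SVP in the gas phase.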